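Student: In `O=[C:7]=[NH:5].C=[CH:6]NC(=O)O>>C=[C:6](NC(=O)O)[C:7](=O)[NH2:5]`, what has to happen at C7-C6, N5-H6 and C6-H6, and what becomes of the barrier between two kinds of calculation?

Tutor: In this step, as in every member of its class, a carbon-carbon bond forms, a hydrogen-nitrogen bond forms, a carbon-hydrogen bond breaks and a carbon-nitrogen double bond becomes a single bond; the members are steps that start from two molecules, all from a public data set and recomputed here. The sorting looks at the changing bonds and at which of them share an atom, at nothing beyond in the molecules; the members hold up to 10 non-hydrogen atoms.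

Take the bonds by their labels: C7-C6 forms, N5-H6 forms, C6-H6 breaks, and C7-N5 drops to a single bond. Isocyanic acid, `O=[C:7]=[NH:5]`, is a chain of three heavy atoms: C7 stands in the middle, double-bonded to oxygen on one side and to N5 on the other, and N5 carries one hydrogen. Its partner, `C=[CH:6]NC(=O)O`, is a carbamic acid with a vinyl group on nitrogen. C6 is the inner carbon of that vinyl group, double-bonded to a methylene end; it bears H6 and the nitrogen of the carbamic acid group. At the saddle point C6, C7, N5 and H6 form a ring of four atoms. In the product, `C=[C:6](NC(=O)O)[C:7](=O)[NH2:5]`, C6 bears C7 in the place of H6, and C7 is the carbonyl carbon of a primary amide whose nitrogen, N5, now carries two hydrogens.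

Counted from the separated molecules: electronic energies, gas phase, geometries from B3LYP-D3(BJ)/def2-SVP throughout. Between B3LYP/def2-SVP and B3LYP-D3(BJ)/def2-SVP this step's barrier moves by -4.7 kcal/mol: from 62.8 kcal/mol to 58.1 kcal/mol. Of its class 76 steps are computed alike: for them that move has a median of -4.4 kcal/mol, and eight of ten lie between -6.0 kcal/mol and -3.3 kcal/mol: this step lies inside that span. What carries over to a next step computed alike is the barrier at B3LYP/def2-SVP plus the class's median, with an allowance of 1.6 kcal/mol, as an estimate of the barrier at B3LYP-D3(BJ)/def2-SVP: of the steps counted, eight of ten or more bear that out. Left as it stands, this step's 62.8 kcal/mol at B3LYP/def2-SVP lies 4.7 kcal/mol from its barrier at B3LYP-D3(BJ)/def2-SVP; the sum with the median, 58.4 kcal/mol, is 0.3 kcal/mol off, within the allowance. This step is itself among the 76 steps counted.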